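`C[C:5](=O)[C@@:3]1(C)[CH:9]=[CH:1][C:7](C(=O)C(F)(F)F)=[CH:2]1`

In the reactant, C3 is the one saturated ring carbon and carries a methyl group and an acetyl group, whose carbonyl carbon is C5. Its ring neighbours are C9 and C2, each bearing hydrogen. C9 is double-bonded to C1, and C2 is double-bonded to C7, which carries a trifluoroacetyl group. The reaction as drawn is `C[C:5](=O)[C@@:3]1(C)[CH:9]=[CH:1][C:7](C(=O)C(F)(F)F)=[CH:2]1>>C[C:5](=O)[C@@H:9]1[C:3](C)=[CH:2][C:7](C(=O)C(F)(F)F)=[CH:1]1`. The step drawn here, read from left to right, is a [1,5]-sigmatropic shift of an acyl group around a cyclopentadiene ring. In the drawing, C5-C3 breaks and C5-C9 forms. C3-C2 rises to a double bond and C1-C7 rises to a double bond, while C9-C1 drops to a single bond and C7-C2 drops to a single bond. C9 ends up saturated, with a hydrogen and the acetyl group, and C3 keeps its methyl group on a ring double bond.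

From the structures one would expect the acyl group to migrate readily, because its carbonyl carbon could bridge C3 and C9 in the transition state. The forecaster reasoned that the carbonyl oxygen would lend electron density, and that this path would be far easier than a comparable alkyl shift. It judged that the rigid ring would need slight distortion beyond pyramidalizing C9 and flattening C3. The trifluoroacetyl group on C7 should slightly stabilize partial negative character developing on the ring. The forecaster concluded that all this should keep the barrier down.

For the energy balance, one would expect the methyl group on a ring double bond to give a better stabilised alkene. The forecaster argued that a tertiary carbon bearing hydrogen would also be an improvement on the quaternary center. It assumed that the acetyl and trifluoroacetyl terms would roughly cancel. The step should then lie downhill.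

The level is ωB97M-V/def2-TZVP//B3LYP-D3(BJ)/def2-SVP in the gas phase and the energies are given in electronic energy, unless something else is named; a barrier is counted from the reactant at its lowest located minimum. For this shift the calculation finds a barrier of 27.9 kcal/mol in electronic energy above the reactant at its lowest located minimum at ωB97M-V/def2-TZVP//B3LYP-D3(BJ)/def2-SVP in the gas phase. On the height of the climb, the blind forecast of 22.0 kcal/mol for the barrier in electronic energy above the reactant at its lowest located minimum at ωB97M-V/def2-TZVP//B3LYP-D3(BJ)/def2-SVP in the gas phase lies 5.9 kcal/mol under the calculated value.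

The number depends on where the count starts. Counting from a second starting point yields a barrier of 25.3 kcal/mol in electronic energy above the minimum at the reactant end of the path at ωB97M-V/def2-TZVP//B3LYP-D3(BJ)/def2-SVP in the gas phase.

The next question is the level of theory. The barrier in electronic energy above the reactant at its lowest located minimum in the gas phase, always with the saddle point and the minima on both sides as optimised at B3LYP-D3(BJ)/def2-SVP, comes to 25.0 kcal/mol at B3LYP-D3(BJ)/def2-SVP, 25.0 kcal/mol at B3LYP-D3(BJ)/def2-TZVP, 27.6 kcal/mol at ωB97X-D/def2-TZVP and 27.9 kcal/mol at ωB97M-V/def2-TZVP. Two comparisons with the geometry's own level complete the row. In the first, going from B3LYP-D3(BJ)/def2-SVP to B3LYP-D3(BJ)/def2-TZVP//B3LYP-D3(BJ)/def2-SVP, in electronic energy in the gas phase, moves the barrier, counted from the reactant at its lowest located minimum, by 0.0 kcal/mol, which counts as about the same. In the second, going from B3LYP-D3(BJ)/def2-SVP to ωB97X-D/def2-TZVP//B3LYP-D3(BJ)/def2-SVP, in electronic energy in the gas phase, raises the barrier, counted from the reactant at its lowest located minimum, by 2.6 kcal/mol.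

Last comes where the step leads. The path ends with a reaction energy of -0.6 kcal/mol in electronic energy between the minima at the two ends of the path at ωB97M-V/def2-TZVP//B3LYP-D3(BJ)/def2-SVP in the gas phase. The same path has a reaction energy of -1.8 kcal/mol in electronic energy between the minima at the two ends of the path at B3LYP-D3(BJ)/def2-SVP in the gas phase. The step shows a reaction energy of -2.3 kcal/mol in electronic energy between the separate, relaxed molecules of the two sides at ωB97M-V/def2-TZVP//B3LYP-D3(BJ)/def2-SVP in the gas phase. The blind forecast of -4.0 kcal/mol for the reaction energy in electronic energy between the separate, relaxed molecules of the two sides at ωB97M-V/def2-TZVP//B3LYP-D3(BJ)/def2-SVP in the gas phase lies 1.7 kcal/mol under the calculated value and counts as a hit.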